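Let's begin at the reactant end of the path, where every bond stands as drawn on the left of this reaction: `COC[C:10]#[N+:3][N-:6][C:9](C)=[C:7](C)[CH3:5]>>COC/[CH:10]=[N:3]/[N:6]=[C:9](/C)[C:7](C)=[CH2:5]`. Read the left side with me. C10 carries a methoxymethyl group and is triple-bonded to N3, which bears the formal plus charge. N3 is joined to N6, which bears the formal minus charge. N6 is bonded to C9. C9 carries a methyl group and is double-bonded to C7, and C7 carries a methyl group of its own and the methyl carbon C5. On C5 sits H5. Keep your eye on that atom.

What do you see on the right? C10 holds the former H5 and the methoxymethyl group, N3 is double-bonded to C10, N6 is double-bonded to C9, and C5 is now a methylene end on C7. The formal charges on N3 and N6 are gone. As drawn, H5-C10 forms and H5-C5 breaks. Along the chain, C5-C7 rises to a double bond, C7-C9 drops to a single bond, and C9-N6 rises to a double bond.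

As drawn, from left to right, this step is a [1,6] shift of hydrogen from a methyl group, cis to the dipole on the far carbon of the vinyl group, to the nitrile carbon of an N-vinyl nitrile imine, giving an azine. This shift is one of two rival steps of this nitrile imine, and this calculation does not show it to beat the other, ring closure to a 4H-pyrazole.

Now for the numbers. Energies are given in electronic energy at B3LYP-D3(BJ)/def2-SVP in the gas phase and a barrier is counted from the minimum at the reactant end of the path, unless something else is named. Bond orders are Wiberg bond orders in the IAO basis.

Look at H5 and its two partners, C5 and C10. 1% of the way along the stretch of the path in which the bonds change, the electronic energy at B3LYP-D3(BJ)/def2-SVP in the gas phase lies 8.6 kcal/mol above the minimum at the reactant end of the path; H5-C10 measures 2.01 Å (bond order 0.05), H5-C5 measures 1.11 Å (0.90).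

Where does the transition state lie? 45% of the stretch of the path in which the bonds change lies before the transition state. How high does it stand? The climb comes out as an 18.9 kcal/mol barrier in electronic energy above the minimum at the reactant end of the path at B3LYP-D3(BJ)/def2-SVP in the gas phase. Beside it stands a 22.4 kcal/mol barrier in electronic energy above the minimum at the reactant end of the path at ωB97M-V/def2-TZVP//B3LYP-D3(BJ)/def2-SVP in the gas phase.

What do H5-C10 and H5-C5 look like at that saddle point? 45% of the way along the stretch of the path in which the bonds change, the electronic energy at B3LYP-D3(BJ)/def2-SVP in the gas phase lies 18.9 kcal/mol above the minimum at the reactant end of the path; H5-C10 measures 1.39 Å (bond order 0.41), H5-C5 measures 1.33 Å (0.51). And how far have those two bonds changed there, in bond order? The two forming and breaking bonds have made 46% of their change in bond order at the transition state, on average: by that measure (under 40% early, over 60% late) it is central; where it lies on the way, in per cent of the stretch, is another measure. The path has a single stage.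

Now go past the saddle point and look again at H5, C5 and C10. 94% of the way along the stretch of the path in which the bonds change, the electronic energy at B3LYP-D3(BJ)/def2-SVP in the gas phase lies 3.5 kcal/mol above the minimum at the reactant end of the path; H5-C10 measures 1.10 Å (bond order 0.86), H5-C5 measures 2.02 Å (0.04).

From the point at 94% of that stretch the energy has 26.1 kcal/mol yet to fall to the minimum at the product end of the path. The step has a reaction energy of -22.6 kcal/mol in electronic energy between the minima at the two ends of the path at B3LYP-D3(BJ)/def2-SVP in the gas phase.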